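We begin at the reactant end of the path, with the two partners side by side on the board: the nitrile oxide `[O-][N+]#Cc1cccs1` and the alkyne `C#CC(C)C`. With labels on the reacting atoms, the step as drawn runs `c1csc([C:2]#[N+:3][O-:9])c1.CC(C)[C:7]#[CH:4]>>CC(C)[c:7]1[c:2](-c2cccs2)[n:3][o:9][cH:4]1`. As drawn, from left to right, this step is a 1,3-dipolar cycloaddition of a nitrile oxide to an alkyne.

Let us walk around the left-hand side of that arrow slowly. In the nitrile oxide, C2 carries the thiophene ring and a triple bond to N3, and N3 in turn carries O9, with a formal plus charge on N3 and a formal minus charge on O9. In the alkyne, C7 carries the isopropyl group, C4 carries the terminal hydrogen, and C7-C4 is the triple bond.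

Now the right-hand side. The drawing asks for two new bonds: C2-C7 forms, and O9-C4 forms. A ring of five atoms closes in the drawn product, running C2, N3, O9, C4, C7 and back to C2. Each atom of that ring keeps its old partner: N3 stays on C2 and on O9, and C7 stays on C4. The isopropyl group therefore ends up on C7, right beside C2 with its thiophene ring, and the terminal hydrogen stays on C4, which is now joined to O9.

Two conventions go on the board at this point. Unless something else is named, barriers are counted from the complex of the two partners and given in electronic energy, in the gas phase, at B3LYP-D3(BJ)/def2-SVP. Bond orders are Wiberg bond orders in the IAO basis.

Keep an eye on C2-C7 and O9-C4: at 4% of the stretch of the path in which the bonds change, the electronic energy at B3LYP-D3(BJ)/def2-SVP in the gas phase is 12.9 kcal/mol above the complex of the two partners, with C2-C7 at 2.54 Å (bond order 0.07), O9-C4 at 2.47 Å (0.07).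

How high is the barrier? The calculation gives a barrier that comes to 17.2 kcal/mol above the complex of the two partners, in electronic energy at B3LYP-D3(BJ)/def2-SVP in the gas phase. Right beside it stands a barrier that comes to 20.0 kcal/mol above the complex of the two partners, in electronic energy at ωB97M-V/def2-TZVP//B3LYP-D3(BJ)/def2-SVP in the gas phase.

Where does the transition state lie along the path? The transition state comes at 26% of the stretch of the path in which the bonds change.

How far have the two new bonds come at that point? Early or late is judged here by the bond orders: on average the two forming bonds have come 20% of their way at the transition state (early under 40%, late over 60%), which makes it early; the place on the way, in per cent of the stretch, is a second measure.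

The atoms to watch there are C2, C7, O9 and C4: at 26% of the stretch of the path in which the bonds change, the electronic energy at B3LYP-D3(BJ)/def2-SVP in the gas phase is 17.2 kcal/mol above the complex of the two partners, with C2-C7 at 2.26 Å (bond order 0.25), O9-C4 at 2.26 Å (0.22).

The point at 26% of that stretch is not the path's end: its energy stands 89.4 kcal/mol above the minimum at the product end of the path. The step as drawn has a reaction energy that comes to -72.2 kcal/mol between the minima at the two ends of the path, in electronic energy at B3LYP-D3(BJ)/def2-SVP in the gas phase.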